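The step is drawn as `O=[S@@:5](c1ccc(F)cc1)[O:6][CH2:8][C:4](Cl)=[CH2:9]>>O=[S:5](c1ccc(F)cc1)([CH2:9][C:4](Cl)=[CH2:8])=[O:6]`. On the left, S5 carries a fluorophenyl group, a doubly bonded oxygen and O6. O6 is bonded to the methylene carbon C8, and C8 is bonded to C4. C4 bears the chlorine and a double bond to the terminal methylene carbon C9.

Which bonds have to change on the way to the right-hand side? There C9 is bonded to S5, and S5 holds two doubly bonded oxygens beside its fluorophenyl group. So C9-S5 forms and C8-O6 breaks. C4-C8 rises to a double bond, C9-C4 drops to a single bond, and O6-S5 rises to a double bond. The chlorine stays on C4, and the three carbons stay linked as one chain.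

The step drawn here, read from left to right, is a [2,3] rearrangement of an allyl sulfinate to an allyl sulfone.

What shape does the path pass through, and at which level was it found? At the saddle point, the reacting atoms S5, O6, C8, C4 and C9 form a ring of five atoms. That saddle point and the minima on both sides were optimised at B3LYP-D3(BJ)/def2-SVP. Every other level below is a single point on those geometries.

How high is the barrier on these structures? The setting, unless another is named: electronic energy, B3LYP-D3(BJ)/def2-SVP, the gas phase, with a barrier measured from the reactant at its lowest located minimum. In that setting the calculation finds a 40.4 kcal/mol barrier at B3LYP-D3(BJ)/def2-SVP in the gas phase, in electronic energy, above the reactant at its lowest located minimum.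

What do the other levels give for this saddle point? The first single point yields a 36.2 kcal/mol barrier at B3LYP/6-31G(d)//B3LYP-D3(BJ)/def2-SVP in the gas phase, in electronic energy, above the reactant at its lowest located minimum. The second brings a 37.7 kcal/mol barrier at B3LYP-D3(BJ)/6-31G(d)//B3LYP-D3(BJ)/def2-SVP in the gas phase, in electronic energy, above the reactant at its lowest located minimum. The third, with another functional on the basis set of those two, arrives at a 46.6 kcal/mol barrier at M06-2X/6-31G(d)//B3LYP-D3(BJ)/def2-SVP in the gas phase, in electronic energy, above the reactant at its lowest located minimum. The fourth returns to the functional of the second, with another basis set, and gives a 33.0 kcal/mol barrier at B3LYP-D3(BJ)/def2-TZVP//B3LYP-D3(BJ)/def2-SVP in the gas phase, in electronic energy, above the reactant at its lowest located minimum. The fifth, on that basis set with a further functional, comes to a 40.7 kcal/mol barrier at ωB97M-V/def2-TZVP//B3LYP-D3(BJ)/def2-SVP in the gas phase, in electronic energy, above the reactant at its lowest located minimum.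

Where does the product lie relative to the reactant at these levels? The level of the geometry has a reaction energy of 4.0 kcal/mol at B3LYP-D3(BJ)/def2-SVP in the gas phase, in electronic energy, between the reactant and the product, each at its lowest located minimum. The first single point gives a reaction energy of 0.9 kcal/mol at B3LYP/6-31G(d)//B3LYP-D3(BJ)/def2-SVP in the gas phase, in electronic energy, between the reactant and the product, each at its lowest located minimum, and the second a reaction energy of 0.0 kcal/mol at B3LYP-D3(BJ)/6-31G(d)//B3LYP-D3(BJ)/def2-SVP in the gas phase, in electronic energy, between the reactant and the product, each at its lowest located minimum. The third comes to a reaction energy of 1.8 kcal/mol at M06-2X/6-31G(d)//B3LYP-D3(BJ)/def2-SVP in the gas phase, in electronic energy, between the reactant and the product, each at its lowest located minimum. The fourth yields a reaction energy of -10.4 kcal/mol at B3LYP-D3(BJ)/def2-TZVP//B3LYP-D3(BJ)/def2-SVP in the gas phase, in electronic energy, between the reactant and the product, each at its lowest located minimum, and the fifth a reaction energy of -10.3 kcal/mol at ωB97M-V/def2-TZVP//B3LYP-D3(BJ)/def2-SVP in the gas phase, in electronic energy, between the reactant and the product, each at its lowest located minimum.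

How far does each barrier lie from the value at the level of the geometry? For the first single point, from B3LYP-D3(BJ)/def2-SVP to B3LYP/6-31G(d)//B3LYP-D3(BJ)/def2-SVP the barrier, counted from the reactant at its lowest located minimum, falls by 4.2 kcal/mol; both barriers are in electronic energy in the gas phase. For the second, from B3LYP-D3(BJ)/def2-SVP to B3LYP-D3(BJ)/6-31G(d)//B3LYP-D3(BJ)/def2-SVP the barrier, counted from the reactant at its lowest located minimum, falls by 2.7 kcal/mol; both barriers are in electronic energy in the gas phase. For the third, from B3LYP-D3(BJ)/def2-SVP to M06-2X/6-31G(d)//B3LYP-D3(BJ)/def2-SVP the barrier, counted from the reactant at its lowest located minimum, rises by 6.2 kcal/mol; both barriers are in electronic energy in the gas phase. For the fourth, from B3LYP-D3(BJ)/def2-SVP to B3LYP-D3(BJ)/def2-TZVP//B3LYP-D3(BJ)/def2-SVP the barrier, counted from the reactant at its lowest located minimum, falls by 7.4 kcal/mol; both barriers are in electronic energy in the gas phase. For the fifth, from B3LYP-D3(BJ)/def2-SVP to ωB97M-V/def2-TZVP//B3LYP-D3(BJ)/def2-SVP the barrier, counted from the reactant at its lowest located minimum, moves by 0.3 kcal/mol: the two values count as about the same; both barriers are in electronic energy in the gas phase.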